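How much of the new ring bond exists at the saddle point of this step?

I start from the drawing. The reaction as drawn is `CC(C)(C)[C:1](/[CH:6]=[CH:9]\[CH:4]=[CH:5]\C)=[C:2]=O>>CC(C)(C)[C:1]1=[CH:6][CH:9]=[CH:4][C@H:5](C)[C:2]1=O`. As drawn, from left to right, this step is a six-electron ring closure of a dienylketene to a cyclohexa-2,4-dienone.

I read the left side atom by atom. C2 is the ketene carbon, double-bonded to oxygen and to C1. C1 carries the tert-butyl group and the chain. The chain runs through C6, C9 and C4 to C5. C5 carries the methyl group and one hydrogen. Now the right side. The product has a six-membered ring, and C2 keeps its oxygen.

I list the changes. One bond forms, and none breaks. C2-C5 forms. I count three drawn double bonds that shift: C2-C1, C6-C9 and C4-C5. That makes six electrons. C2-C1 drops to a single bond. C6-C9 drops to a single bond. C4-C5 drops to a single bond. C1-C6 rises to a double bond. C9-C4 rises to a double bond.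

That leaves me three questions. How far has each of these bonds come at the saddle point? Does charge shift on the two atoms that join? How many stages does the path take?

I go to the saddle point. The optimised structure has C2-C5 at 2.19 Å at the transition state, against C2-C5 at 1.54 Å at the product end of the path.

Bond orders come next. Charges are IAO charges and bond orders are Wiberg bond orders in the IAO basis, at B3LYP-D3(BJ)/def2-SVP. The closing bond shows a C2-C5 bond order of 0.29 at the transition state, and C2-C5 has covered 30% of the way to its product bond order.

Now I check the two drawn single bonds of the chain. They show a C1-C6 bond order of 1.27 and a C9-C4 bond order of 1.28. I turn to the three drawn double bonds. They show a C2-C1 bond order of 1.44, a C6-C9 bond order of 1.55 and a C4-C5 bond order of 1.54.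

Charge is my second question, so I take the two joining atoms one at a time. C2 has a charge of 0.43 e on C2 at the reactant end of the path and a charge of 0.36 e on C2 at the transition state. C5 has a charge of -0.12 e on C5 at the reactant end of the path and a charge of -0.15 e on C5 at the transition state.

Where does this structure lie between the two ends? The saddle point is early. And the stages? Along the path the bonds change in one stage.

Now I want the energy. The level is ωB97M-V/def2-TZVP//B3LYP-D3(BJ)/def2-SVP in the gas phase and the energies are given in electronic energy, unless something else is named; a barrier is counted from the reactant at its lowest located minimum. The step needs a barrier in electronic energy above the reactant at its lowest located minimum at ωB97M-V/def2-TZVP//B3LYP-D3(BJ)/def2-SVP in the gas phase that comes to 13.8 kcal/mol.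

Where does it end? The calculation closes the step with a -26.2 kcal/mol reaction energy in electronic energy between the separate, relaxed molecules of the two sides at ωB97M-V/def2-TZVP//B3LYP-D3(BJ)/def2-SVP in the gas phase.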